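`[N-:7]=[N+:4]=[O:3].CC(C)(C)[CH:2]=[CH2:5]>>CC(C)(C)[C@H:2]1[O:3][N:4]=[N:7][CH2:5]1`

`[N-:7]=[N+:4]=[O:3].CN(C)C(=O)[CH:2]=[CH2:5]>>CN(C)C(=O)[C@H:2]1[O:3][N:4]=[N:7][CH2:5]1`

Taken from left to right as drawn, each of the two reactions is a 1,3-dipolar cycloaddition of nitrous oxide to an alkene.

Nitrous oxide stands on the left-hand side of both the tert-butyl member and the dimethylcarbamoyl member, drawn as the open chain O3, N4, N7, with a positive formal charge on N4 and a negative one on N7. Its partner on that side is in each case a terminal alkene with the double bond C2-C5: C5 is a methylene end, and C2 bears one hydrogen and one substituent. The right-hand side holds a single molecule, a ring of five atoms in the sequence C2, O3, N4, N7, C5, and the formal charges are gone. Two bonds are new there: O3-C2 forms and N7-C5 forms, and these two close the ring. C2-C5 drops to a single bond, and O3-N4 drops to a single bond. The one group that is changed is the substituent on C2: a tert-butyl group in the tert-butyl member, and a dimethylcarbamoyl group, bound through its carbonyl carbon, in the dimethylcarbamoyl member. On each side it sits directly on an atom whose bonds change: on the alkene carbon C2 on the left, and on the ring carbon C2, bonded to O3 and to C5, on the right.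

The same structures, those optimised at B3LYP-D3(BJ)/def2-SVP, are used at both levels; only the level changes; the reaction energies stay electronic and in the gas phase; lower means more negative or less positive, and a lower member is named only where the two differ by more than 1.0 kcal/mol; one definition serves both members: right-hand side less left-hand side, taken between the separate, relaxed molecules of the two sides.

The tert-butyl member has a reaction energy of -5.8 kcal/mol at B3LYP/def2-SVP, the dimethylcarbamoyl member one of -4.7 kcal/mol; the difference comes to 1.1 kcal/mol, and the lower value belongs to the tert-butyl member.

Taken at B3LYP-D3(BJ)/def2-SVP, the reaction energy is -10.6 kcal/mol in the tert-butyl member's case and -8.7 kcal/mol in the dimethylcarbamoyl member's: the tert-butyl member is lower in reaction energy by 1.9 kcal/mol.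

The difference, the dimethylcarbamoyl member's reaction energy less the tert-butyl member's, is what a formal exchange would cost or give: the dimethylcarbamoyl member's reaction forwards together with the tert-butyl member's backwards.

From B3LYP/def2-SVP to B3LYP-D3(BJ)/def2-SVP, -4.8 kcal/mol is the shift of the tert-butyl member's reaction energy and -4.0 kcal/mol that of the dimethylcarbamoyl member's; with its sign, the difference is +1.1 kcal/mol before and +1.9 kcal/mol after the change, 0.8 kcal/mol apart.

For 245 counted pairs from 216 reactions of the class, this change of level shifts a reaction energy by 4.9 kcal/mol and the difference within a pair by 0.5 kcal/mol, median sizes; in eight pairs out of ten the difference changes by at most 0.9 kcal/mol; a lower member can be named at B3LYP/def2-SVP in 181 pairs: at B3LYP-D3(BJ)/def2-SVP the same member is lower in 165, the other in none, and the call is too close in 16; this pair was itself counted for the class.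

In the case of one more pair from this class, the difference at B3LYP-D3(BJ)/def2-SVP can be put equal to the one at B3LYP/def2-SVP, a rule that is off by 0.9 kcal/mol or less eight times out of ten; the ranking is kept in 165 of 181 ranked pairs; a difference changes by 0.5 kcal/mol in the median, a reaction energy on its own shifts by 4.9 kcal/mol: at least twice as much; the 0.9 kcal/mol reflects how the differences scatter, not how accurate either level is.

The rule, applied to this pair, misses by 0.8 kcal/mol, within the 0.9 kcal/mol allowed; the ranking is the same both times: the tert-butyl member lies lower at B3LYP/def2-SVP and at B3LYP-D3(BJ)/def2-SVP.

How often such an estimate holds was counted on some computed cases of the class; for further cases it may hold less often.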